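`C/[N+:9]([CH2-:5])=[CH:7]/C#N.Br[C:4]#[CH:8]>>C[N:9]1[CH2:5][C:4](Br)=[CH:8][C@H:7]1C#N`

`C/[N+:9]([CH2-:5])=[CH:7]/C#N.C[C:4]#[CH:8]>>C[N:9]1[CH2:5][C:4](C)=[CH:8][C@@H:7]1C#N`

As drawn, from left to right, either reaction is a 1,3-dipolar cycloaddition of an azomethine ylide to an alkyne.

Same in both the bromo member and the methyl member: the azomethine ylide. N9 carries a methyl group and the formal positive charge. It is bonded to C5, a methylene end with the formal negative charge, and double-bonded to C7, a carbon with one hydrogen and a cyano group. The partner is a terminal alkyne, with C8 bearing hydrogen and C4 bearing the varied group. Two bonds form, C7-C8 and C5-C4, and none breaks as drawn; C8-C4 drops to a double bond, and C7-N9 to a single bond. The one change: the bromo member has a bromine on C4, the methyl member a methyl group on C4. That group stands directly on an atom that gains a bond. Each product is a five-membered ring holding one nitrogen. The cyano group stays on C7, the methyl group on N9, and the varied group on C4, now an alkene carbon of the ring.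

The geometries come from B3LYP-D3(BJ)/def2-SVP for both levels; two barriers that lie 1.0 kcal/mol or less apart count as too close to call; the barriers are told in electronic energy, in the gas phase; a barrier means, for both members, the height above the separated molecules. For the bromo member the barrier at M06-2X/def2-TZVP is 3.5 kcal/mol, for the methyl member it is 6.1 kcal/mol; the gap is 2.6 kcal/mol, and the lower barrier is the bromo member's. At ωB97M-V/def2-TZVP, the bromo member has a barrier of 2.9 kcal/mol and the methyl member one of 5.7 kcal/mol: the two lie 2.8 kcal/mol apart, and the bromo member has the lower barrier. The barriers move by -0.6 kcal/mol for the bromo member and by -0.4 kcal/mol for the methyl member between M06-2X/def2-TZVP and ωB97M-V/def2-TZVP; the gap between the two, counted as the methyl member's barrier less the bromo member's, changes from +2.6 kcal/mol to +2.8 kcal/mol, by 0.2 kcal/mol. Over 77 counted pairs, made of 77 reactions of this class, a single barrier moves by a median of 0.6 kcal/mol, the gap of a pair by a median of 0.2 kcal/mol, signs left aside; eight of ten gaps keep within 0.3 kcal/mol; 51 of the pairs have a gap that is called at M06-2X/def2-TZVP: at ωB97M-V/def2-TZVP the order is kept in 45 of these, turned round in none and too close to call in 6; this pair is among those counted. As for a further pair of this class, take the gap at M06-2X/def2-TZVP as the estimate of the gap at ωB97M-V/def2-TZVP, usually to within 0.3 kcal/mol; against a gap's 0.2 kcal/mol, a barrier's own median move is 0.6 kcal/mol: twice as much or more; none of these numbers says how accurate either level is. With 0.2 kcal/mol, the move of this pair's gap lies within the 0.3 kcal/mol that eight of ten keep; the pair's order holds: the bromo member has the lower barrier at M06-2X/def2-TZVP and at ωB97M-V/def2-TZVP.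

How often such an estimate holds was counted on some computed cases of the class; for further cases it may hold less often.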